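In `CO[C:8](=[O:3])[N-:7][N+:1]#[C:9]c1cccc(C#N)c1>>CO[c:8]1[o:3][c:9](-c2cccc(C#N)c2)[n:1][n:7]1` a methoxycarbonyl group sits on N7 and a benzene ring sits on C9, and that ring carries a cyano group meta to C9. The starting material is a neutral molecule with two formal charges in one open chain. C8 bears the methoxy group and the carbonyl oxygen O3, N7 carries the formal negative charge, and N1, right next to it, carries the formal positive charge. N1 is tied to C9 by a triple bond. Between O3 and C9 the chain runs through C8, N7 and N1, and both of these end atoms belong to the same molecule, with no second partner involved. The reaction is a ring closure: the carbonyl oxygen O3 reaches the nitrile carbon C9, and the new bond C9-O3 forms. At the other side of O3, C8-O3 drops to a single bond. N7-C8, drawn single in the starting material, gains double-bond character. C9-N1 is a triple bond in the starting material and a ring bond in the product. The formal charges on N7 and N1 are gone. The product is a neutral five-membered ring of one oxygen, two nitrogens and two carbons. In it, C9 now bears O3 beside its benzene ring, and O3 links C9 to C8.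

A card (a summary in numbers, counted over reactions of one class) of this reaction's class rests on 31 reactions that we have computed ourselves; each is, as drawn, a ring closure of an N-acyl nitrile imine to a 1,3,4-oxadiazole; they all start from a nitrile imine with a methoxycarbonyl group on the end nitrogen and a carbon group on the nitrile carbon. All energies here are electronic, at ωB97M-V/def2-TZVP//B3LYP-D3(BJ)/def2-SVP in the gas phase, and a barrier is measured from the minimum at the reactant end of the path. Eight of ten barriers of the card lie between 6.4 kcal/mol and 7.9 kcal/mol; the median is 7.0 kcal/mol. For a member left out, the estimate by the others' median lies 0.6 kcal/mol from its calculated barrier on the mean; it comes within two kcal/mol for 90% of the members. The other members' median gives this reaction 7.0 kcal/mol. This reaction's barrier from the calculation itself is 6.9 kcal/mol. Against the card's middle eight tenths this barrier lies inside the span. By 0.1 kcal/mol the estimate is too high: a miss smaller than the card's mean error, 0.6 kcal/mol. At the saddle point, for C9-O3 the card's middle eight tenths run from 2.17 Å to 2.24 Å, the card's estimate is 2.23 Å, the calculated length 2.23 Å.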